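Let us begin with what the forecaster could see, and what it could not. It could see the structures, the bonds that change, the level and the medium, but it could see no number from the calculation. You get the same view now: `Clc1ccc([C:5]([O:9][CH2:3][CH:1]=[CH2:4])=[NH:6])cc1>>Clc1ccc([C:5](=[O:9])[NH:6][CH2:4][CH:1]=[CH2:3])cc1`.

Read the left side. C5 carries a benzene ring with a chlorine atom on it, is double-bonded to N6 and is single-bonded to O9. O9 is joined to C3, C3 is joined to C1, and C1 is double-bonded to C4. Now read the right side. N6 is joined to C4, C5 is double-bonded to O9 and single-bonded to N6, and the carbon-carbon double bond lies between C1 and C3.

The step drawn here, read from left to right, is a [3,3]-sigmatropic rearrangement of an allylic imidate to an amide (the Overman type).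

What must change? N6-C4 forms and O9-C3 breaks. Walk from C5 through O9, C3, C1, C4 and N6, and you have the ring of six atoms at the transition state, chair in shape.

So what can you reason from the drawing alone? The forecaster argued that the amide on the right would be strongly stabilised, so the step should release plenty of energy. By that reasoning the transition state should not be late. The forecaster reasoned that the forming N6-C4 would still be long, and it thought the breaking O9-C3 would be only moderately stretched. The forecaster assumed that neither the aryl ring nor the allyl unit would bias the charges strongly, and it concluded that both bonds would be partly advanced, giving a central transition state. For the height of the barrier, the forecaster reasoned that a shift of this kind would need considerable heating and would be sluggish without a catalyst.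

Now open the calculation and take the lengths. The path opens with O9-C3 measuring 1.43 Å at the reactant end of the path, and the optimised structure of the saddle region has O9-C3 measuring 1.92 Å at the transition state. The forecast of 1.95 Å for O9-C3 came out 0.03 Å too long, which counts as a hit.

Turn to the new connection. The path closes with N6-C4 measuring 1.45 Å at the product end of the path, and the transition state has N6-C4 measuring 2.14 Å at the transition state. The forecast of 2.25 Å for N6-C4 came out 0.11 Å too long, which counts as a hit.

What marks this point on the path? The calculation shows a single imaginary frequency of 476i cm-1, and the path runs in one stage. In that motion, O9-C3 makes up 53% of the stretching of the two forming and breaking bonds in the imaginary mode, and N6-C4 makes up 47% of the stretching of the two forming and breaking bonds in the imaginary mode.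

Next come the energies. The setting, unless another is named: electronic energy, B3LYP-D3(BJ)/def2-TZVP//B3LYP-D3(BJ)/def2-SVP, the gas phase, with a barrier measured from the reactant at its lowest located minimum. The step as a whole comes to a reaction energy of -17.8 kcal/mol between the reactant and the product, each at its lowest located minimum, in electronic energy at B3LYP-D3(BJ)/def2-TZVP//B3LYP-D3(BJ)/def2-SVP in the gas phase.

And how high is the climb? The calculation gives a 34.5 kcal/mol barrier above the reactant at its lowest located minimum, in electronic energy at B3LYP-D3(BJ)/def2-TZVP//B3LYP-D3(BJ)/def2-SVP in the gas phase. The blind forecast of 30.0 kcal/mol for the barrier in electronic energy above the reactant at its lowest located minimum at B3LYP-D3(BJ)/def2-TZVP//B3LYP-D3(BJ)/def2-SVP in the gas phase came out 4.5 kcal/mol too low.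

How far have the bonds come at the top? By bond order is meant the Wiberg bond order in the IAO basis, by charge the IAO charge, at B3LYP-D3(BJ)/def2-SVP. You read O9-C3 with a bond order of 0.43 at the transition state and N6-C4 with a bond order of 0.35. On the imidate side of the ring you find C5-O9 with a bond order of 1.33 and N6-C5 with a bond order of 1.52. On the three-carbon side you find C3-C1 with a bond order of 1.39 and C1-C4 with a bond order of 1.51.

Put those in terms of progress: O9-C3 has made 54% of its change in bond order, and N6-C4 has made 35% of its change in bond order. At the transition state, O9-C3 is further along than N6-C4, with a synchronicity of 0.79 at the transition state. On average the two forming and breaking bonds stand at 44% of their change in bond order at the transition state. As for the position of the transition state, the blind forecast that the transition state would be central holds: this is a central transition state.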